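The reactant `CC[n:3]1[n:9][c:1](-c2ccc(C(C)=O)cc2)[o:5][c:7]1=O` is a five-membered ring of N3, N9, C1, O5 and C7 in which an ethyl group stands on N3, a benzene ring with a para acetyl group stands on C1, and an exocyclic carbonyl oxygen stands on C7. As drawn, the step is `CC[n:3]1[n:9][c:1](-c2ccc(C(C)=O)cc2)[o:5][c:7]1=O>>CC[N-:3][N+:9]#[C:1]c1ccc(C(C)=O)cc1.O=[C:7]=[O:5]`. As drawn, from left to right, this step is a loss of carbon dioxide from a 1,3,4-oxadiazol-2(3H)-one to a nitrile imine. One neutral molecule stands on the left, and two stand on the right: `CC[N-:3][N+:9]#[C:1]c1ccc(C(C)=O)cc1` and `O=[C:7]=[O:5]`. Two bonds break, C1-O5 and N3-C7, both in the ring, and the product side holds no bond between atoms that were unbonded on the left. The ring opens at these two points and falls into two fragments. One fragment holds C7, O5 and the exocyclic oxygen; it is the carbon dioxide of the right side, in which C7-O5 rises to a double bond and C7 has two double bonds to oxygen. The other fragment is an open chain of N3, N9 and C1, with the ethyl group on its one end, N3, and the acetyl-bearing benzene ring on its other end, C1. C1, which was bonded to O5, has a triple bond to N9 on the product side, where the ring drew a double bond between them. N9, at the centre of the chain, bears a formal positive charge, and N3, which was bonded to C7, bears a formal negative charge. The reactant as drawn carries no formal charges. Energies, geometries and harmonic frequencies alike come from B3LYP-D3(BJ)/def2-SVP, gas phase; the class is one in which one molecule becomes two; both reaction energies are differences between the separate, relaxed molecules of the two sides, product side less reactant side; each species counts as an ideal gas at 1 atm, 298.15 K. This step's reaction energy: 49.8 kcal/mol in electronic energy, 32.7 kcal/mol in free energy; the correction is -17.1 kcal/mol. The entropy term alone comes to -14.3 kcal/mol: two molecules move and turn freely where one did, and what was vibration is now free motion; beside the entropy term stands -2.8 kcal/mol of zero-point energy and thermal enthalpy. Class aside, over 8,144 computed steps in which one molecule becomes two, none larger than 24 non-hydrogen atoms, the corrections centre on a median of -15.1 kcal/mol, with four in five between -17.1 kcal/mol and -13.3 kcal/mol; for a step whose class is not counted, that gives: electronic reaction energy less 15.1 kcal/mol, margin 2.0 kcal/mol. The margin is too narrow for some kinds of splitting, though, which take off about 18 kcal/mol. Within the class, over 111 counted steps, the correction has its median at -16.4 kcal/mol; -16.9 kcal/mol to -15.7 kcal/mol holds four of five; this step lies under that range. To estimate the reaction energy in free energy of a further step of this class, take 16.4 kcal/mol off its electronic reaction energy and allow 0.7 kcal/mol (how far that range reaches from its median); what the margin covers is the correction's spread, not the error of a reaction energy. On this step the coarser rule gives 34.7 kcal/mol against 32.7 kcal/mol computed: 2.0 kcal/mol apart, inside the coarser rule's margin of 2.0 kcal/mol. With the class known, 49.8 kcal/mol less 16.4 kcal/mol comes to 33.4 kcal/mol, which leaves 0.7 kcal/mol to the computed 32.7 kcal/mol, inside the class's margin of 0.7 kcal/mol; the nearer estimate is the class's; a step beyond the end of the class's range that lies nearer the median can still lie inside the class's margin, which is that range's longer side.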